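`CC(C)(OC(F)(F)F)[C:1]#[CH:9].C[S:6][OH:2]>>CC(C)(OC(F)(F)F)/[CH:1]=[CH:9]/[S@:6](C)=[O:2]`

`CCC(=O)C(C)(C)[C:1]#[CH:9].C[S:6][OH:2]>>CCC(=O)C(C)(C)/[CH:1]=[CH:9]/[S@:6](C)=[O:2]`

One class holds both reactions shown: taken from left to right as drawn, either one is a syn addition of a sulfenic acid to an alkyne over five centres, giving the vinyl sulfoxide.

The trifluoromethoxy member and the propanoyl member share their reacting atoms. Each left-hand side holds two molecules: a terminal alkyne, with C1 triple-bonded to the terminal carbon C9, and a sulfenic acid, in which S6 bears a methyl group and O2, and O2 bears H2. Each right-hand side holds one molecule, a vinyl sulfoxide. Two bonds are present there that the left-hand side lacks, C1-H2 and C9-S6, and O2-H2 is gone. C1-C9 is drawn as a triple bond on the left and as a double bond on the right, and O2 is singly bonded to S6 on the left and doubly bonded to it on the right. The one group that is changed stands on the carbon attached to C1, a carbon that also bears two methyl groups. In the trifluoromethoxy member it is the trifluoromethoxy group, bonded through its oxygen; in the propanoyl member it is the propanoyl group, bonded through its carbonyl carbon. On both sides of each reaction, the group stands one atom away from C1, on an atom next to C1, and is bonded to no atom whose bonds change.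

The same structures, those optimised in the gas phase, are used in both media; a difference of 1.0 kcal/mol or less is too close to call; above that, the lower reaction energy is the more negative or less positive one; the reaction energies compared are electronic ones, from the single level B3LYP-D3(BJ)/def2-SVP; both reaction energies are defined alike: the difference between the separate, relaxed molecules of the two sides, with the left-hand side subtracted.

Taken in the gas phase, the reaction energy is -29.1 kcal/mol in the trifluoromethoxy member's case and -25.5 kcal/mol in the propanoyl member's; the two differ by 3.6 kcal/mol, with the trifluoromethoxy member the lower.

The trifluoromethoxy member's reaction energy in a conductor-like polarizable continuum model of acetonitrile amounts to -28.6 kcal/mol, the propanoyl member's to -25.7 kcal/mol: the trifluoromethoxy member is lower in reaction energy by 2.9 kcal/mol.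

Subtracting the trifluoromethoxy member's reaction energy from the propanoyl member's gives the energy of a formal exchange: the propanoyl member's reaction forwards, the trifluoromethoxy member's backwards.

Between the gas phase and the conductor-like model of acetonitrile the shifts in reaction energy are +0.5 kcal/mol for the trifluoromethoxy member, -0.2 kcal/mol for the propanoyl member; that takes the difference from +3.6 kcal/mol to +2.9 kcal/mol: a change of 0.7 kcal/mol.

The count for this class covers 279 pairs built from 200 reactions: this change of medium shifts a reaction energy by 0.9 kcal/mol and the difference within a pair by 0.5 kcal/mol, median sizes; in eight pairs out of ten the difference changes by at most 1.0 kcal/mol; 191 pairs can be ranked in the gas phase, and in the conductor-like model of acetonitrile the ranking is unchanged in 176, reversed in none and lost, as too close, in 15; this pair was itself counted for the class.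

Looking ahead to the next pair of this class, take the difference in the conductor-like model of acetonitrile to be its value in the gas phase: within 1.0 kcal/mol of that value eight times out of ten; the lower member stays the lower in 176 of 191 pairs that can be ranked; single reaction energies are shifted more, but less than twice as much: 0.9 kcal/mol against 0.5 kcal/mol in the median; the counts compare one setting with the other and give no verdict on the continuum model.

This pair's own difference changes by 0.7 kcal/mol between the two settings, within the rule's 1.0 kcal/mol; the trifluoromethoxy member stays the lower member, in the gas phase and in the conductor-like model of acetonitrile.

How often such an estimate holds was counted on some computed cases of the class; for further cases it may hold less often.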